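In `C[CH:5]=[C:4]=O.CC(C)OC[CH:7]=[O:8]>>CC(C)OC[C@H:7]1[C@@H:5](C)[C:4](=O)[O:8]1`, a methyl group and one hydrogen sit on C5 of the ketene, and C4 carries nothing beyond C5 and a terminal oxygen, with a double bond to each. As drawn, from left to right, this step is a [2+2] cycloaddition of a ketene with a carbonyl compound to a beta-lactone. The partner is an aldehyde: C7 bears one hydrogen, a double bond to O8 and a methylene group. That methylene group links C7 to an ether oxygen, and the ether oxygen carries an isopropyl group. The four reacting atoms are C5 and C4 from the ketene, C7 and O8 from the aldehyde. The ether oxygen and the isopropyl group stand outside this set of atoms, and the methylene group separates them from C7. Two bonds form, and each joins an atom of the ketene to an atom of the aldehyde. C5-C7 is a new carbon-carbon bond, and C4-O8 is a new carbon-oxygen bond. C5-C4 drops to a single bond, and C7-O8 drops to a single bond. The double bond from C4 to its terminal oxygen is drawn on both sides of the arrow. No atom is lost: the two molecules combine into one product. New in that product is a four-membered ring of C4, C5, C7 and O8. In this ring C4 bears the carbonyl oxygen, C5 the methyl group and one hydrogen, and C7 one hydrogen and the side chain with the ether oxygen. C5 and C7 are neighbours in the ring, and each is drawn with a defined configuration. Geometries from B3LYP-D3(BJ)/def2-SVP; on them electronic energies in the gas phase, barriers from the separated molecules. At M06-2X/def2-TZVP this step's barrier is 22.8 kcal/mol, at ωB97M-V/def2-TZVP 22.3 kcal/mol: a move by -0.5 kcal/mol. The class's own record, 357 steps computed alike: a median move of -0.9 kcal/mol, eight of ten from -1.3 kcal/mol to 0.0 kcal/mol: this step lies inside that span. For a next step of this class computed alike: add the class's median to the barrier at M06-2X/def2-TZVP and allow for 0.9 kcal/mol: so near the sum came to the barrier at ωB97M-V/def2-TZVP in eight of ten or more of these steps. Held against this step: the sum, 21.9 kcal/mol, lies 0.4 kcal/mol from the barrier at ωB97M-V/def2-TZVP, 22.3 kcal/mol: inside the allowance.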